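`FC(F)(F)[C:3]#[CH:9].c1ccc2c(c1)O[B:4]([Br:2])O2`

The bonds to be made are C9-B4 and C3-Br2, and the bond to be broken is B4-Br2, in the reaction `FC(F)(F)[C:3]#[CH:9].c1ccc2c(c1)O[B:4]([Br:2])O2>>FC(F)(F)/[C:3](=[CH:9]/[B:4]1Oc2ccccc2O1)[Br:2]`. As drawn, from left to right, this step is a haloboration of an alkyne, boron and the halogen adding to one side over four centres. The alkyne, `[CH:9]#[C:3]C(F)(F)F`, is a terminal one. Its triple bond joins C9, which carries one hydrogen, to C3, which carries a trifluoromethyl group, and the two ends of that triple bond are therefore different. The partner, `[Br:2][B:4]1Oc2ccccc2O1`, is bromocatecholborane. Its boron stands in a five-membered ring of one boron, two oxygens and two neighbouring carbons of a benzene ring. As drawn, B4 has three neighbours, Br2 and the two ring oxygens. Neither C9 nor C3 has a bond to boron or bromine in the reactants. The step joins the two molecules into one, and no fragment is released. The B4-Br2 bond is lost, and the product is `FC(F)(F)/[C:3]([Br:2])=[CH:9]/[B:4]1Oc2ccccc2O1`. In it, C9 bears its hydrogen and B4 through the new C9-B4 bond, while C3 bears the trifluoromethyl group and Br2 through the new C3-Br2 bond. The C9-C3 bond is drawn double there, with Br2 and B4 cis to each other across it. B4 again has three neighbours, with C9 in the place of Br2. The two barriers are taken from the separated molecules; one level serves throughout, B3LYP-D3(BJ)/def2-SVP, for geometries and harmonic frequencies too; free energies are for ideal gases at 1 atm each, 298.15 K; in this class two molecules meet at the saddle point. A free energy of activation holds more than the electronic barrier: the changes in zero-point energy and thermal enthalpy, and the entropy change times minus the temperature. A correction of +11.1 kcal/mol leads from this step's barrier of 25.8 kcal/mol in electronic energy to 36.9 kcal/mol in free energy. By itself the entropy term is +11.6 kcal/mol: two molecules that moved freely are one unit at the saddle point, and that motion is now vibration. Counted over 87 of the class's steps, the correction has a median of +12.6 kcal/mol; the middle four fifths reach from +11.2 kcal/mol to +13.9 kcal/mol; the step told here lies under that range. The rule to carry over: electronic barrier plus 12.6 kcal/mol gives the barrier in free energy, within 1.4 kcal/mol for at least four in five counted steps. Checked on this step itself: 38.4 kcal/mol from the rule, 36.9 kcal/mol from the calculation, a distance of 1.5 kcal/mol, outside the margin. On the same geometries the more reliable ωB97M-V/def2-TZVP gives this step an electronic barrier of 33.5 kcal/mol.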